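`[Rh+2:5]<-1<-2<-3<-4(<-[cH]5[cH-]4[cH]3[cH]1[cH]52)(<-[n:2]1ccccc1-c1cc(OC)c2NC(=O)CCc2[cH:1]1)[O:4]C(C)=[O:3]`

The organic partner is a pyridine joined to a fused lactam arene carrying a methoxy group, and it sits on rhodium Rh5 through the pyridine nitrogen N2.

`[Rh+2:5]<-1<-2<-3<-4(<-[cH]5[cH-]4[cH]3[cH]1[cH]52)(<-[n:2]1ccccc1-c1cc(OC)c2NC(=O)CCc2[cH:1]1)[O:4]C(C)=[O:3]>>[Rh+2:5]<-1<-2<-3<-45(<-[O:4]=C(C)[OH:3])(<-[cH]6[cH-]1[cH]2[cH]4[cH]63)<-[n:2]1ccccc1-c1[c:1]5c2c(NC(CC2)=O)c(c1)OC`

The change drawn is a metalation of an aromatic carbon by rhodium, with the proton passed to a bound carboxylate. In the drawing Rh5-C1 and H1-O3 form while C1-H1 breaks. The source of both geometries and energies is OrbMol v2 (a neural network potential). Arrows in the drawing mark atoms through which ligands lend electrons to the metal, and arrows from neighbouring carbons stand for one side-on hold. The ligands on Rh5 at the start include cyclopentadienyl and acetate. The acetate is attached through O4, and its other oxygen, O3, stands free. At the start C1 is within reach of Rh5, a contact that is not drawn. C1 lies between the carbon bearing the pyridine and the ring carbon bearing the methylene chain of the lactam. The complex carries a single positive charge overall, with no counterion. In the end form, C1 and N2 both sit on Rh5 and complete a ring through the metal, while acetic acid stays on through O4 with the former H1 now on O3.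

The forecast came first, from a forecaster who saw the structures, the kind of step and a remark on the starting form, and no number. It read the metal as an electrophilic cationic rhodium centre, less crowded under its bare ring than under a permethylated one. With the pyridine as anchor, the arene already at the metal and O3 free to act as internal base, it judged that much of the usual cost had been paid, which pointed to a modest barrier. The ring nitrogen and methoxy group made the arene electron-rich, which helped the metal-assisted cleavage, but it added some cost for hindered C1, whose lactam chain was pushed towards the ring and the acetate. It counted on a strong bond from rhodium to the aryl carbon, the chelate and the bound acetic acid to carry the step mildly downhill, with some strain held against that gain. At the transition state it pictured the proton in transit, with the bond from rhodium to C1 almost fully formed and C1-H1 well stretched.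

Now for the calculation. OrbMol v2 approximates ωB97M-V/def2-TZVPD, and a small network trained at that level on like steps corrected its electronic energies. Zero-point energy is not part of the electronic energies, while a hydrogen moves in this step. The scale is gas-phase electronic energy, from the starting minimum. The calculation yields a barrier that comes to 8.1 kcal/mol. A single initial conformer stands behind the barrier. The barrier is counted from the form with a free carboxylate arm, not from the chelate. The guess for the barrier, 11.0 kcal/mol, lay 2.9 kcal/mol too high. Counted from the start, the final form is 8.7 kcal/mol lower. That leaves 16.8 kcal/mol for the reverse step. On end minus start the forecaster offered -3.0 kcal/mol, which is 5.7 kcal/mol too high.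

The geometry follows the hand-over atom by atom. Rh5-C1 is 2.17 Å in the transition structure, against 2.46 Å in the reactant form and 2.04 Å in the product form. The forecast of 2.17 Å for Rh5-C1 at the transition state met the computed value. Turning to the departing proton, in the reactant form C1-H1 is 1.08 Å, at the transition state 1.29 Å. The guess of 1.36 Å for C1-H1 at the saddle point lay 0.07 Å too long. H1-O3 is 1.36 Å at the saddle and 0.98 Å in the product form. At the transition state the angle C1-H1-O3 comes to 170°. The two older contacts on the metal come next. Rh5-N2 is 2.09 Å in the reactant form, 2.08 Å at the saddle point and 2.07 Å in the product form. Rh5-O4 is 2.03 Å in the reactant form, 2.07 Å in the transition state and 2.14 Å in the product form. At the saddle point the angle N2-Rh5-C1 is 78°, in the product form 79°. At the transition state the angle O4-Rh5-C1 comes to 100°.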